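`CN(C)C(=O)N1CC[C:9](=[O+:2][O-:7])[CH2:5]C1`

H5-O7 has to form and H5-C5 has to break in `CN(C)C(=O)N1CC[C:9](=[O+:2][O-:7])[CH2:5]C1>>CN(C)C(=O)N1CC[C:9]([O:2][OH:7])=[CH:5]C1`.

As drawn, from left to right, this step is a 1,4-shift of a hydrogen from the syn alkyl group of a carbonyl oxide to its end oxygen.

What do the structures show around those two bonds? The reactant holds a six-membered ring with one nitrogen, and that nitrogen carries a carbonyl group with a dimethylamino group on it. Across the ring from the nitrogen stands C9, drawn with a double bond to O2. O2 bears the positive formal charge and is joined to O7, which bears the negative one. C5 is a ring carbon next to C9, and H5 is one of its hydrogens.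

What else changes on the way to the product? The drawing of the product has no formal charges on these atoms: C9 carries O2, O2 carries O7, and O7 carries the former H5. C5-C9 rises to a double bond. C9-O2 drops to a single bond. The ring stays closed.

That settles the bonds. What remains open is a number: how high is the pass between these two structures, and does the number depend on how it is quoted? A barrier needs a kind of energy, a zero, a level and a medium. For a start, here the level is ωB97M-V/def2-TZVP//B3LYP-D3(BJ)/def2-SVP in the gas phase, energies are told in electronic energy and a barrier is measured from the reactant at its lowest located minimum, save where something else is named. The shift of H5 from C5 to O7 meets a 15.1 kcal/mol barrier in electronic energy above the reactant at its lowest located minimum at ωB97M-V/def2-TZVP//B3LYP-D3(BJ)/def2-SVP in the gas phase.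

Is that figure tied to the method? The structures can stay as they are while the energy is evaluated anew. Level after level on the same structures (the saddle point and the minima on both sides, from B3LYP-D3(BJ)/def2-SVP), the barrier in electronic energy above the reactant at its lowest located minimum in the gas phase reads 15.4 kcal/mol at B3LYP-D3(BJ)/def2-SVP, 17.1 kcal/mol at B3LYP-D3(BJ)/def2-TZVP, 13.5 kcal/mol at PBE0-D3(BJ)/def2-SVP, 17.0 kcal/mol at ωB97X-D/def2-TZVP and 15.1 kcal/mol at ωB97M-V/def2-TZVP.

What does each of these amount to beside the level that produced the geometries? The first comparison keeps the functional and changes the basis set. Going from B3LYP-D3(BJ)/def2-SVP to B3LYP-D3(BJ)/def2-TZVP//B3LYP-D3(BJ)/def2-SVP, in electronic energy in the gas phase, raises the barrier, counted from the reactant at its lowest located minimum, by 1.7 kcal/mol. The second keeps the basis set and changes the functional. Going from B3LYP-D3(BJ)/def2-SVP to PBE0-D3(BJ)/def2-SVP//B3LYP-D3(BJ)/def2-SVP, in electronic energy in the gas phase, lowers the barrier, counted from the reactant at its lowest located minimum, by 1.9 kcal/mol. The third changes both. Going from B3LYP-D3(BJ)/def2-SVP to ωB97X-D/def2-TZVP//B3LYP-D3(BJ)/def2-SVP, in electronic energy in the gas phase, raises the barrier, counted from the reactant at its lowest located minimum, by 1.6 kcal/mol.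

Does surrounding the molecule with a continuum alter the barrier? The first solvent comes in two continuum treatments. Going from the gas phase to a conductor-like polarizable continuum model of acetonitrile at B3LYP-D3(BJ)/def2-SVP, in electronic energy, raises the barrier, counted from the reactant at its lowest located minimum, by 3.5 kcal/mol, and going from the gas phase to the SMD (solvation model based on density) continuum model of acetonitrile at B3LYP-D3(BJ)/def2-SVP, in electronic energy, raises the barrier, counted from the reactant at its lowest located minimum, by 3.0 kcal/mol. The second solvent gets the same two treatments. Going from the gas phase to a conductor-like polarizable continuum model of toluene at B3LYP-D3(BJ)/def2-SVP, in electronic energy, raises the barrier, counted from the reactant at its lowest located minimum, by 1.8 kcal/mol, and going from the gas phase to the SMD (solvation model based on density) continuum model of toluene at B3LYP-D3(BJ)/def2-SVP, in electronic energy, raises the barrier, counted from the reactant at its lowest located minimum, by 1.2 kcal/mol.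

Where does the step lead once H5 has arrived at O7? Two levels report on the end of the path.

The step shows a -17.9 kcal/mol reaction energy in electronic energy between the minima at the two ends of the path at B3LYP-D3(BJ)/def2-SVP in the gas phase.

The calculation gives a -20.5 kcal/mol reaction energy in electronic energy between the minima at the two ends of the path at ωB97M-V/def2-TZVP//B3LYP-D3(BJ)/def2-SVP in the gas phase.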